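Two bonds have to be made in `O=c1o[cH:7][cH:5][cH:3][cH:4]1.O=C[C:1](F)=[CH2:9]>>O=C[C@@:1]1(F)[C@H:4]2C(=O)O[C@H:7]([CH:5]=[CH:3]2)[CH2:9]1`: C4-C1 and C7-C9. No bond is drawn as breaking outright. In the pyrone ring, C4 stands next to the ring carbonyl carbon and C7 next to the ring oxygen. On the alkene, C1 carries the fluorine and the carbonyl group, and C9 is the methylene end. The drawn bonds around these sites change as well: C4-C3 drops to a single bond, C5-C7 drops to a single bond, C1-C9 drops to a single bond, and C3-C5 rises to a double bond.

As drawn, from left to right, this step is a Diels-Alder reaction of a 2-pyrone with an alkene.

How high is the pass between the two separate molecules and the product? And does that height stay one number when the kind of energy changes?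

For the reckoning that comes, unless the sentence names something else, read every energy as electronic energy at ωB97M-V/def2-TZVP on geometries from B3LYP-D3(BJ)/def2-SVP in the gas phase and every barrier as measured from the separated molecules. The calculation gives the step a 20.3 kcal/mol barrier at ωB97M-V/def2-TZVP//B3LYP-D3(BJ)/def2-SVP in the gas phase, in electronic energy, above the separated molecules.

What happens when zero-point energy joins in? The step then carries a 21.5 kcal/mol barrier at ωB97M-V/def2-TZVP//B3LYP-D3(BJ)/def2-SVP in the gas phase, in electronic energy with zero-point energy, above the separated molecules.

And with the thermal terms of enthalpy? The same saddle point shows a 20.9 kcal/mol barrier at ωB97M-V/def2-TZVP//B3LYP-D3(BJ)/def2-SVP in the gas phase, in enthalpy, above the separated molecules.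

Free energy is the next kind to ask about, and it brings two further choices: the treatment of the low modes and the standard state. Taken harmonically, the step comes out with a 34.8 kcal/mol barrier at ωB97M-V/def2-TZVP//B3LYP-D3(BJ)/def2-SVP in the gas phase, in free energy (harmonic, 1 atm), above the separated molecules. With the low modes treated after Grimme, the step shows a 35.1 kcal/mol barrier at ωB97M-V/def2-TZVP//B3LYP-D3(BJ)/def2-SVP in the gas phase, in free energy (low modes after Grimme, 1 atm), above the separated molecules.

A standard state fixes the concentration or pressure at which every species is counted, and for a dissolved species that reference is a fixed molar concentration.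

Which numbers belong to that reference? The harmonic treatment gives a 32.9 kcal/mol barrier at ωB97M-V/def2-TZVP//B3LYP-D3(BJ)/def2-SVP in the gas phase, in free energy (harmonic, 1 M), above the separated molecules. The treatment after Grimme gives a 33.2 kcal/mol barrier at ωB97M-V/def2-TZVP//B3LYP-D3(BJ)/def2-SVP in the gas phase, in free energy (low modes after Grimme, 1 M), above the separated molecules.

Where does the step lead once the saddle point is passed?

The step ends with a -18.3 kcal/mol reaction energy at B3LYP-D3(BJ)/def2-SVP in the gas phase, in electronic energy, between the minima at the two ends of the path.

It also has a -26.0 kcal/mol reaction energy at ωB97M-V/def2-TZVP//B3LYP-D3(BJ)/def2-SVP in the gas phase, in electronic energy, between the minima at the two ends of the path.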